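`[CH:8]#[N+:9][CH2-:5].C[C:7]#[C:4]C1CCCC1`

A cyclopentyl group sits on C4 and a methyl group on C7, the two carbons of the alkyne triple bond in the reaction `[CH:8]#[N+:9][CH2-:5].C[C:7]#[C:4]C1CCCC1>>C[C:7]1=[C:4](C2CCCC2)[CH:8]=[N:9][CH2:5]1`. The other partner has two ends: C8, which bears one hydrogen and is triple-bonded to the positively charged N9, and C5, a methylene carbon with the formal negative charge. Two bonds form, C8-C4 and C5-C7. The triple bonds C4-C7 and C8-N9 are double bonds in the drawn product. That product is a five-membered ring that holds one nitrogen. The step drawn here, read from left to right, is a 1,3-dipolar cycloaddition of a nitrile ylide to an alkyne.

The forecaster reasoned that the dipole had no stabilizing substituent and that its highest occupied orbital lay very high, so the barrier should be low. The two alkyl groups on the alkyne were expected to donate weakly and to push the barrier a little above that of the unsubstituted case. The forecaster reasoned that the step would trade one alkyne pi bond and the delocalized pi system of a high-energy dipole for two strong carbon-carbon sigma bonds. The ring closure should therefore be strongly downhill, with the alkyl groups expected to trim the energy release only slightly.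

Unless something else is named, barriers are counted from the complex of the two partners and given in electronic energy, in the gas phase, at ωB97M-V/def2-TZVP//B3LYP-D3(BJ)/def2-SVP. The saddle point of the step stands at a barrier that comes to 16.2 kcal/mol above the complex of the two partners, in electronic energy at ωB97M-V/def2-TZVP//B3LYP-D3(BJ)/def2-SVP in the gas phase. For this height, the blind forecast of 11.0 kcal/mol for the barrier in electronic energy above the complex of the two partners at ωB97M-V/def2-TZVP//B3LYP-D3(BJ)/def2-SVP in the gas phase turned out 5.2 kcal/mol too low.

That value is one reading of a single saddle point, and the same structure carries other numbers when the kind of energy changes. Zero-point energy is the first term to enter, and the calculation gives a barrier that comes to 16.5 kcal/mol above the complex of the two partners, in electronic energy with zero-point energy at ωB97M-V/def2-TZVP//B3LYP-D3(BJ)/def2-SVP in the gas phase. Enthalpy comes next, with a barrier that comes to 15.4 kcal/mol above the complex of the two partners, in enthalpy at ωB97M-V/def2-TZVP//B3LYP-D3(BJ)/def2-SVP in the gas phase. The harmonic treatment of free energy then yields a barrier that comes to 19.9 kcal/mol above the complex of the two partners, in free energy (harmonic, 1 atm) at ωB97M-V/def2-TZVP//B3LYP-D3(BJ)/def2-SVP in the gas phase. Treating the low modes after Grimme gives a barrier that comes to 18.3 kcal/mol above the complex of the two partners, in free energy (low modes after Grimme, 1 atm) at ωB97M-V/def2-TZVP//B3LYP-D3(BJ)/def2-SVP in the gas phase.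

The last choice is the standard state. The standard state of a free energy for dissolved species is the reference condition of unit molar concentration for each species. Under that reference, the harmonic treatment gives a barrier that comes to 19.9 kcal/mol above the complex of the two partners, in free energy (harmonic, 1 M) at ωB97M-V/def2-TZVP//B3LYP-D3(BJ)/def2-SVP in the gas phase. The low-mode treatment under the same reference gives a barrier that comes to 18.3 kcal/mol above the complex of the two partners, in free energy (low modes after Grimme, 1 M) at ωB97M-V/def2-TZVP//B3LYP-D3(BJ)/def2-SVP in the gas phase.

Beyond the saddle point lies the product. The step ends in a -82.5 kcal/mol reaction energy between the minima at the two ends of the path, in electronic energy at B3LYP-D3(BJ)/def2-SVP in the gas phase. The calculation also records a -87.0 kcal/mol reaction energy between the minima at the two ends of the path, in electronic energy at ωB97M-V/def2-TZVP//B3LYP-D3(BJ)/def2-SVP in the gas phase. The blind forecast of -62.0 kcal/mol for the reaction energy in electronic energy between the minima at the two ends of the path at ωB97M-V/def2-TZVP//B3LYP-D3(BJ)/def2-SVP in the gas phase turned out 25.0 kcal/mol too high.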